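The case opens at the reactant end of the path, with the two partners as drawn: `CC[O-:3].C[S:6](=O)(=O)[N:8]1C[CH2:1]1>>CC[O:3][CH2:1]C[N-:8][S:6](C)(=O)=O`. The first partner is the ethoxide anion, `CC[O-:3]`, whose formal negative charge stands on O3, and O3 is bonded to the methylene carbon of an ethyl group. The second partner, `C[S:6](=O)(=O)[N:8]1C[CH2:1]1`, holds a three-membered ring of one nitrogen and two carbons. In that partner N8 is the ring nitrogen and C1 is one of the two ring methylene carbons, and N8 also carries S6, the sulfur of a methylsulfonyl group with two oxygens and a methyl group on it.

The step drawn here, read from left to right, is a ring opening of an aziridine by an anionic nucleophile.

Reading the two sides of the drawing, O3-C1 forms and C1-N8 breaks. The two changing bonds meet at C1, which takes on O3 and gives up N8 in the same step. The ring is therefore gone on the right-hand side, where an open chain runs from O3 through C1 and a second carbon to N8. That second carbon bears no label. The formal negative charge stands on N8 there, and S6 stays attached to N8.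

What the drawing leaves open is the energy of this change and the place of its transition state, and these are matters for the calculation. For everything that comes next, the level is B3LYP-D3(BJ)/ma-def2-SVP (with p functions on hydrogen) in a conductor-like polarizable continuum model of methanol and the energies are given in electronic energy, unless something else is named; a barrier is counted from the complex of the two partners; the geometries were optimised in that medium too. Wherever bonds are discussed, bond orders are Wiberg bond orders in the IAO basis and charges are IAO charges.

Where along the path does the transition state lie? The transition state lies at 35% of the stretch of the path in which the bonds change. For this saddle point, judged by how far the bond changes have come, the transition state is early. Along the path the bonds change in one stage.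

How high is the barrier? The calculation finds a barrier of 10.4 kcal/mol in electronic energy above the complex of the two partners at B3LYP-D3(BJ)/ma-def2-SVP (with p functions on hydrogen) in a conductor-like polarizable continuum model of methanol. Beside it stands a barrier of 10.0 kcal/mol in electronic energy above the complex of the two partners at ωB97M-V/def2-TZVP//B3LYP-D3(BJ)/ma-def2-SVP (with p functions on hydrogen) in a conductor-like polarizable continuum model of methanol.

How long are O3-C1 and C1-N8 at the transition state, and what bond orders do they carry? 35% into the stretch of the path in which the bonds change, the electronic energy at B3LYP-D3(BJ)/ma-def2-SVP (with p functions on hydrogen) in a conductor-like polarizable continuum model of methanol stands at 10.4 kcal/mol above the complex of the two partners; O3-C1 is 2.22 Å long (bond order 0.23), C1-N8 is 1.77 Å long (0.61).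

C1 is the atom that O3-C1 and C1-N8 share, and it stays the atom to follow. 48% into that stretch the energy stands at 8.0 kcal/mol; O3-C1 is 2.10 Å long (bond order 0.39), C1-N8 is 1.89 Å long (0.43).

Then O3-C1 and C1-N8 come up once more. 96% into that stretch the energy stands at -26.9 kcal/mol; O3-C1 is 1.59 Å long (bond order 0.86), C1-N8 is 2.29 Å long (0.07).

In the calculation, at 96% of that stretch the path is not yet at its end: the energy there lies 12.9 kcal/mol above the minimum at the product end of the path. The step as drawn has a reaction energy in electronic energy between the minima at the two ends of the path at B3LYP-D3(BJ)/ma-def2-SVP (with p functions on hydrogen) in a conductor-like polarizable continuum model of methanol that comes to -39.8 kcal/mol.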